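`CC/[C:10](=[C:2](\C)[N-:6][N+:4]#[C:3]C)[CH3:1]`

Start with the bonds that have to be made and broken: H1-C3 forms and H1-C1 breaks, in this reaction: `CC/[C:10](=[C:2](\C)[N-:6][N+:4]#[C:3]C)[CH3:1]>>CC[C:10](/[C:2](C)=[N:6]\[N:4]=[CH:3]\C)=[CH2:1]`. Read the left side with me. C10 carries an ethyl group and the methyl carbon C1, which holds H1. C10 is double-bonded to C2, C2 carries a methyl group and N6, N6 is joined to N4, and N4 is triple-bonded to C3, which ends in a methyl group. Where are the charges? N6 bears the negative formal charge and N4 the positive one, and the right side is drawn neutral. Now look at the other bonds that change in the drawing. C1-C10 rises to a double bond, C2-N6 rises to a double bond, and C10-C2 drops to a single bond. N4-C3 is drawn triple on the left and double on the right.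

As drawn, from left to right, this step is a [1,6] shift of hydrogen from a methyl group, cis to the dipole on the far carbon of the vinyl group, to the nitrile carbon of an N-vinyl nitrile imine, giving an azine. This shift is one of two rival steps of this nitrile imine, and this calculation does not show it to beat the other, ring closure to a 4H-pyrazole.

So what is open? You want to know how high the barrier is, where the count starts, and how the number responds to the level of theory. Fix the terms first: energies are given in electronic energy at ωB97M-V/def2-TZVP//B3LYP-D3(BJ)/def2-SVP in the gas phase and a barrier is counted from the reactant at its lowest located minimum, unless something else is named.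

How high, then? The saddle point gives a 24.8 kcal/mol barrier at ωB97M-V/def2-TZVP//B3LYP-D3(BJ)/def2-SVP in the gas phase, in electronic energy, above the reactant at its lowest located minimum.

Can you count from somewhere else? Yes: the minimum at the reactant end of the path is a starting point of its own. Counted from there, the same saddle point gives a 22.1 kcal/mol barrier at ωB97M-V/def2-TZVP//B3LYP-D3(BJ)/def2-SVP in the gas phase, in electronic energy, above the minimum at the reactant end of the path.

And the level of theory? With the saddle point and the minima on both sides kept as optimised at B3LYP-D3(BJ)/def2-SVP, the barrier in electronic energy above the reactant at its lowest located minimum in the gas phase comes to 23.4 kcal/mol at B3LYP-D3(BJ)/def2-SVP, 25.5 kcal/mol at M06-2X/6-311+G(d,p), 22.3 kcal/mol at PBE0-D3(BJ)/def2-SVP and 24.8 kcal/mol at ωB97M-V/def2-TZVP. Now take each shift against the geometry's own level. From B3LYP-D3(BJ)/def2-SVP to M06-2X/6-311+G(d,p)//B3LYP-D3(BJ)/def2-SVP the barrier, counted from the reactant at its lowest located minimum, rises by 2.1 kcal/mol; both barriers are in electronic energy in the gas phase. Then comes the second shift: from B3LYP-D3(BJ)/def2-SVP to PBE0-D3(BJ)/def2-SVP//B3LYP-D3(BJ)/def2-SVP the barrier, counted from the reactant at its lowest located minimum, falls by 1.1 kcal/mol; both barriers are in electronic energy in the gas phase.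

Where does the step lead? The step shows a reaction energy of -23.9 kcal/mol at B3LYP-D3(BJ)/def2-SVP in the gas phase, in electronic energy, between the minima at the two ends of the path. It also shows a reaction energy of -30.4 kcal/mol at ωB97M-V/def2-TZVP//B3LYP-D3(BJ)/def2-SVP in the gas phase, in electronic energy, between the minima at the two ends of the path.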